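`O=C[C@@H]1[C@H](Cl)[C@H:2]2[C:9](=O)[O:5][C@@H:6]1[CH:7]=[CH:3]2`

I start with the groups. The carbon ring of the reactant has six members. The aldehyde group sits on the carbon next to C6. The chlorine sits on the carbon next to C2. C9 is a carbonyl carbon, joined to C2 and to O5. O5 is joined to C6, so an ester bridge spans the ring from C2 to C6. C7 and C3 share the one ring double bond.

Here is the step as drawn: `O=C[C@@H]1[C@H](Cl)[C@H:2]2[C:9](=O)[O:5][C@@H:6]1[CH:7]=[CH:3]2>>O=[C:9]=[O:5].O=C[C@@H]1[C@H](Cl)[CH:2]=[CH:3][CH:7]=[CH:6]1`.

As drawn, from left to right, this step is a retro-Diels-Alder loss of carbon dioxide from the bicyclic adduct of a 2-pyrone and an alkene.

Two bonds break: C2-C9 and C6-O5. C2-C3 rises to a double bond. C7-C6 rises to a double bond. C3-C7 drops to a single bond. O5-C9 rises to a double bond.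

Now the forecast from the structures alone. The forecaster expected a single transition state and no intermediate. The forecaster reasoned that C6-O5 would stretch first because a carbon-oxygen bond would be weaker and more polarizable than C2-C9. It reasoned that this stretch would put carboxylate-like charge on the oxygen side and allylic cation character across C6, C7 and C3. The forecaster expected C2-C9 to catch up in the same stage. The forecaster reasoned that the barrier would reflect the cost of breaking two bonds at once, eased by the gain of conjugation. The forecaster judged that the transition state would be central, since bond stretching would have come a good way while the new double bonds would be only partly formed.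

Now I follow the path. Unless the sentence names something else, read every energy as electronic energy at B3LYP-D3(BJ)/def2-SVP in the gas phase and every barrier as measured from the minimum at the reactant end of the path. The bond orders are of Wiberg's kind, in the IAO basis.

I look at C2-C9 and C6-O5. The point at 2% of the stretch of the path in which the bonds change has an electronic energy at B3LYP-D3(BJ)/def2-SVP in the gas phase of 8.2 kcal/mol above the minimum at the reactant end of the path, with 1.54 Å for C2-C9 (bond order 0.91), 1.62 Å for C6-O5 (0.82).

Where does the transition state lie? The transition state lies at 51% of the stretch of the path in which the bonds change.

I stay on C2-C9 and C6-O5 at that point. The point at 51% of the stretch of the path in which the bonds change has an electronic energy at B3LYP-D3(BJ)/def2-SVP in the gas phase of 31.7 kcal/mol above the minimum at the reactant end of the path, with 1.80 Å for C2-C9 (bond order 0.57), 2.17 Å for C6-O5 (0.28).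

At 51% of that stretch the path is not yet at its end: the energy there lies 43.7 kcal/mol above the minimum at the product end of the path. The step has a -12.0 kcal/mol reaction energy in electronic energy between the minima at the two ends of the path at B3LYP-D3(BJ)/def2-SVP in the gas phase.

How high is the climb? The calculation gives a barrier of 38.9 kcal/mol in electronic energy above the minimum at the reactant end of the path at ωB97M-V/def2-TZVP//B3LYP-D3(BJ)/def2-SVP in the gas phase. Beside it stands a barrier of 31.7 kcal/mol in electronic energy above the minimum at the reactant end of the path at B3LYP-D3(BJ)/def2-SVP in the gas phase. The blind forecast of 31.0 kcal/mol for the barrier in electronic energy above the minimum at the reactant end of the path at B3LYP-D3(BJ)/def2-SVP in the gas phase turned out 0.7 kcal/mol too low, which counts as a hit.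

Do C6-O5 and C2-C9 change together or one after the other? The blind forecast that C6-O5 would change before C2-C9 along the path holds: along the path C6-O5 changes before C2-C9. C6-O5 reaches half of its change at 39% of the stretch of the path in which the bonds change, and C2-C9 reaches half of its change at 59% of that stretch.

On the place of the saddle point, the blind forecast that the transition state would be central holds: judged by how far the bond changes have come at the transition state, 54% on average (under 40% early, over 60% late), the transition state is central; the per cent of the stretch says where it lies on the way, which is another measure.

The blind forecast that the path would run in one stage holds: the path runs in one stage.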